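What has to happen to the bonds on the way from the left side to the right side of `COC(=O)[C:1](/[CH:4]=[N:5]/c1cccc(OC)c1)=[N+:6]=[N-:3]>>COC(=O)[c:1]1[cH:4][n:5](-c2cccc(OC)c2)[n:3][n:6]1`?

N5-N3 is the one bond that has to be made, and no bond has to be broken outright; C4-C1, N5-C4, C1-N6 and N6-N3 stay in place and change their order. As drawn, from left to right, this step is a ring closure of an alpha-diazoimine to a 1,2,3-triazole.

Let us walk along the reactant. C1 carries three things: the methyl ester group, the diazo group through N6, and C4. The diazo group runs from C1 through N6 to N3, with the formal plus charge on N6 and the formal minus charge on the terminal N3, which has no other neighbour. C4 bears one hydrogen and is joined to N5 by the double bond of the imine. N5 bears a phenyl ring, and that ring carries a methoxy group meta to N5. So five atoms form an open chain, N5, C4, C1, N6, N3, and its two ends are N5 and N3. Nothing enters from outside and nothing leaves: there is one molecule on each side, and the two are isomers.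

The new bond N5-N3 joins the two ends of the chain. The product is a five-membered ring of two carbons and three nitrogens, with no formal charges left. In it, N5 has C4, N3 and the phenyl ring as neighbours, and N3 stands between N5 and N6. C4-C1 gains double-bond character, and N5-C4 is now a ring bond in place of the imine double bond. C1 still carries the ester group, and C4 its hydrogen.

Gas phase, electronic energies, barriers from the reactant at its lowest located minimum; the geometries come from B3LYP-D3(BJ)/def2-SVP. The barrier of this step: 11.9 kcal/mol at M06-2X/def2-TZVP; 9.6 kcal/mol at ωB97M-V/def2-TZVP; the move, -2.3 kcal/mol. In its class, 64 steps computed alike, the same change comes to -2.4 kcal/mol in the median and to between -3.0 kcal/mol and -1.9 kcal/mol in eight of ten: this step lies inside that span. What to allow for on a next step of this class computed alike: 0.6 kcal/mol around the barrier at M06-2X/def2-TZVP with the class's median added, as in eight of ten or more of these steps. Tried on this step: 9.5 kcal/mol expected, 9.6 kcal/mol found at ωB97M-V/def2-TZVP: off by 0.1 kcal/mol, inside the allowance.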